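Two new bonds have to be made in `CC(=O)[C:7]([CH:5]=[CH2:2])=[CH2:3].N#Cc1cccc([CH:6]=[O:4])c1>>CC(=O)[C:7]1=[CH:5][CH2:2][C@H:6](c2cccc(C#N)c2)[O:4][CH2:3]1`: C2-C6 and C3-O4. C2 and C3 are the two methylene ends of `[CH2:2]=[CH:5][C:7](=[CH2:3])C(C)=O`, and C6 and O4 are the carbon and the oxygen of the aldehyde group of `N#Cc1cccc([CH:6]=[O:4])c1`. The acetyl group stands on C7, and the ring that bears the cyano group stands on C6. The drawn structures show four further changes: C2-C5 drops to a single bond, C7-C3 drops to a single bond, C6-O4 drops to a single bond, and C5-C7 rises to a double bond. The drawn product holds a six-membered ring of C2, C5, C7, C3, O4 and C6.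

As drawn, from left to right, this step is a hetero-Diels-Alder reaction of a diene with a heterodienophile.

At the saddle point the reacting atoms form a ring of six atoms, and the shape is endo. The saddle point and the minima on both sides were optimised at B3LYP-D3(BJ)/def2-SVP, and each further level in this discussion is a single point on those same structures. That leaves two matters open for this one saddle point. How far does the barrier differ from one level to the next on these structures? And how far does the reaction energy differ? This discussion ranks none of the levels; it covers these levels and these structures alone.

The level is B3LYP-D3(BJ)/def2-SVP in the gas phase, the energies are given in electronic energy and a barrier is counted from the separated molecules, unless something else is named. The shifts come first, one level at a time, each measured from the level of the geometry. One change keeps the basis set: from B3LYP-D3(BJ)/def2-SVP to B3LYP/def2-SVP//B3LYP-D3(BJ)/def2-SVP the barrier, counted from the separated molecules, rises by 12.0 kcal/mol; both barriers are in electronic energy in the gas phase. Two further levels keep the method and exchange the basis set. Taking these in turn, from B3LYP-D3(BJ)/def2-SVP to B3LYP-D3(BJ)/6-31G(d)//B3LYP-D3(BJ)/def2-SVP the barrier, counted from the separated molecules, moves by 0.6 kcal/mol: the two values count as about the same; both barriers are in electronic energy in the gas phase. For the remaining basis set, from B3LYP-D3(BJ)/def2-SVP to B3LYP-D3(BJ)/def2-TZVP//B3LYP-D3(BJ)/def2-SVP the barrier, counted from the separated molecules, rises by 3.7 kcal/mol; both barriers are in electronic energy in the gas phase.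

Now the barriers themselves. One set of structures, the saddle point and the minima on both sides as optimised at B3LYP-D3(BJ)/def2-SVP, gives a barrier in electronic energy above the separated molecules in the gas phase of 12.9 kcal/mol at B3LYP-D3(BJ)/def2-SVP, 24.9 kcal/mol at B3LYP/def2-SVP, 12.3 kcal/mol at B3LYP-D3(BJ)/6-31G(d) and 16.6 kcal/mol at B3LYP-D3(BJ)/def2-TZVP.

The second question concerns the two ends of the path, the separated reactants on one side and the relaxed product on the other. For the geometry's own level, the calculation yields a reaction energy of -28.9 kcal/mol between the separate, relaxed molecules of the two sides, in electronic energy at B3LYP-D3(BJ)/def2-SVP in the gas phase. Taking the same structures to the next level in the order gives a reaction energy of -22.7 kcal/mol between the separate, relaxed molecules of the two sides, in electronic energy at B3LYP/def2-SVP//B3LYP-D3(BJ)/def2-SVP in the gas phase. The third level in the order brings a reaction energy of -28.7 kcal/mol between the separate, relaxed molecules of the two sides, in electronic energy at B3LYP-D3(BJ)/6-31G(d)//B3LYP-D3(BJ)/def2-SVP in the gas phase. The last of the four closes the set with a reaction energy of -23.0 kcal/mol between the separate, relaxed molecules of the two sides, in electronic energy at B3LYP-D3(BJ)/def2-TZVP//B3LYP-D3(BJ)/def2-SVP in the gas phase. Outside that comparison, ωB97M-V/def2-TZVP gives this step a barrier of 18.4 kcal/mol and a reaction energy of -30.6 kcal/mol on the same geometries.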